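In the reactant `C/[C:8](=[N:9]/[CH:4]=O)[OH:5]` the carbon C8 carries a methyl group and the hydroxyl oxygen O5, and it is doubly bonded to N9. The nitrogen N9 in turn holds the formyl carbon C4, which bears one hydrogen and a carbonyl oxygen. The products are `C[C:8]#[N:9]` and `O=[CH:4][OH:5]`. Setting the two sides next to each other gives the list of changes. C4-O5 forms, so the hydroxyl group is found on the formyl carbon in the acid. C4-N9 breaks, and C8-O5 breaks. In the drawn structures C8-N9 goes from a double bond to the triple bond of the nitrile. The hydrogen on O5 stays on O5, and the methyl group and the carbonyl oxygen take no part. The four reacting atoms C4, O5, C8 and N9 form a ring of four atoms at the transition state.

What do the structures leave open? How long are the three forming and breaking bonds at the saddle point, how much of each bond is present there, and does the hydroxyl group leave C8 to the same degree as it binds to C4?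

For the geometry, the calculation gives lengths of 1.75 Å for C4-O5 and 1.81 Å for C4-N9 and 1.84 Å for C8-O5 at the transition state. A word on the measures used next: the bond orders are of Wiberg's kind, in the IAO basis and the charges are IAO charges, at B3LYP-D3(BJ)/def2-SVP on the data set's geometries. By these measures the calculation finds C4-O5 with a bond order of 0.52 at the transition state, beside C4-N9 with a bond order of 0.48 and C8-O5 with a bond order of 0.41. The fourth edge of the ring appears as C8-N9 with a bond order of 2.32. On the hydroxyl group between its two carbons: C8-O5 has made 62% of its change in bond order, whereas C4-O5 has made 46% of its change in bond order. At the transition state, C8-O5 is further along than C4-O5. For the bond from the formyl carbon to nitrogen, C4-N9 has made 58% of its change in bond order at the transition state. Where does the saddle point lie between the two sides? According to the calculation, the three forming and breaking bonds have made 55% of their change in bond order on average, and this is a central transition state. How is charge spread over the migrating oxygen and the two carbons that hold it? The calculation puts -0.57 e on O5 at the transition state, with 0.39 e on C4 and 0.30 e on C8.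

How high is the barrier for a ring of four atoms in which three bonds are exchanged? The convention comes beforehand: barriers are counted from the reactant as the data set optimised it on its own; unless something else is named they are given in electronic energy, in the gas phase, at B3LYP-D3/TZVP. The energies are the RGD1 data set's own, at B3LYP-D3/TZVP; the set assigned the saddle point to this reaction with a trained classifier and reports no path followed from it at a DFT level; bond orders and charges are ours, at B3LYP-D3(BJ)/def2-SVP on the data set's geometries. The calculation gives a 54.5 kcal/mol barrier in electronic energy at B3LYP-D3/TZVP in the gas phase (above the reactant as the data set optimised it on its own). How do the two sides compare? The calculation yields a reaction energy in electronic energy at B3LYP-D3/TZVP in the gas phase (between the molecules of the two sides, each as the data set optimised it on its own) that comes to 2.2 kcal/mol. For the back reaction, in which nitrile and acid combine, the calculation gives a reverse barrier in electronic energy at B3LYP-D3/TZVP in the gas phase (above the separate products, each as the data set optimised it on its own) that comes to 52.3 kcal/mol.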